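In `Br[C:1]#[N+:5][O-:4]` the carbon C1 carries a bromine and is bonded to N5, which bears the formal positive charge; N5 is bonded to the terminal oxygen O4, which bears the formal negative charge. In `COC(=O)[C:2](OC(C)=O)=[CH2:3]` the two alkene carbons differ: C2 carries both a methyl ester group and an acetoxy group, while C3 is an unsubstituted methylene end.

C1 and O4 each need a partner on the alkene, and there are two ways to pair them. On the substituted carbon at oxygen path, C1-C3 forms and O4-C2 forms, giving `COC(=O)[C@@:2]1(OC(C)=O)[O:4][N:5]=[C:1](Br)[CH2:3]1`. On the substituted carbon at carbon path, C1-C2 forms and O4-C3 forms, giving `COC(=O)[C@@:2]1(OC(C)=O)[C:1](Br)=[N:5][O:4][CH2:3]1`. Each product has a five-membered ring, and the two differ in the neighbour of the carbon with the ester and acetoxy groups: the ring oxygen in the first, the bromine-bearing carbon in the second.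

The forecaster expected that the bromine-bearing C1 would seek the open methylene C3. It reasoned that the small O4 would tolerate C2 with its two groups. It argued that the acetoxy oxygen would raise electron density at C3 and would leave positive character on C2. The forecaster mistakenly thought that the ester group would polarize the double bond the same way, though this group is a π acceptor and draws electron density away from C3. It reasoned that O4, the nucleophilic end, would bond to C2. The forecaster argued that bonding C1 to C2 would press the bromine against the two groups on C2. The forecaster expected that the substituted carbon at oxygen path would have the lower barrier, and it guessed a figure for the gap between the two paths.

The level is ωB97M-V/def2-TZVP//B3LYP-D3(BJ)/def2-SVP in the gas phase and the energies are given in electronic energy, unless something else is named; a barrier is counted from the separated molecules. The blind forecast that the substituted carbon at oxygen path would have the lower barrier holds: the barrier in electronic energy above the separated molecules at ωB97M-V/def2-TZVP//B3LYP-D3(BJ)/def2-SVP in the gas phase on the substituted carbon at oxygen path, 8.3 kcal/mol, is lower than that on the substituted carbon at carbon path, 10.8 kcal/mol. As for the size of the gap, the blind forecast of 4.0 kcal/mol for the gap by which the substituted carbon at oxygen path would lie below the other, both barriers taken in electronic energy above the separated molecules at ωB97M-V/def2-TZVP//B3LYP-D3(BJ)/def2-SVP in the gas phase, came out 1.5 kcal/mol too large, which counts as a hit. The substituted carbon at oxygen path is favoured over the substituted carbon at carbon path, of the paths computed, and the barrier in electronic energy above the separated molecules at ωB97M-V/def2-TZVP//B3LYP-D3(BJ)/def2-SVP in the gas phase of the substituted carbon at oxygen path lies 2.5 kcal/mol below that of the substituted carbon at carbon path.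

In both transition states the carbonyl group of the methyl ester is s-cis to the reacting double bond, and in each the reacting atoms form a ring of five. Bond orders and charges describe them further. By bond order is meant the Wiberg bond order in the IAO basis, by charge the IAO charge, at B3LYP-D3(BJ)/def2-SVP. The transition state is early in both paths. The next question is how far the forming bonds have come: the mean share of their change in bond order that the two forming bonds have made at the transition state of the substituted carbon at oxygen path, 21%, is smaller than that at the transition state of the substituted carbon at carbon path, 27%. On the balance between the forming bonds, the synchronicity at the transition state of the substituted carbon at carbon path, 0.96, is larger than that at the transition state of the substituted carbon at oxygen path, 0.70, and at the transition state of the substituted carbon at carbon path, O4-C3 and C1-C2 are about equally far along.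

The charges follow, atom by atom. At the oxygen end of the dipole, the charge on O4 at the transition state of the substituted carbon at carbon path, -0.28 e, is more positive than that at the transition state of the substituted carbon at oxygen path, -0.32 e. At its carbon end, the charge on C1 at the transition state of the substituted carbon at carbon path, -0.11 e, and that at the transition state of the substituted carbon at oxygen path, -0.10 e, are about the same.

The method used for the geometries gives its own pair of barriers: the barrier in electronic energy above the separated molecules at B3LYP-D3(BJ)/def2-SVP in the gas phase on the substituted carbon at carbon path, 6.2 kcal/mol, is higher than that on the substituted carbon at oxygen path, 2.6 kcal/mol. Turning to the two products, the reaction energy in electronic energy between the separate, relaxed molecules of the two sides at ωB97M-V/def2-TZVP//B3LYP-D3(BJ)/def2-SVP in the gas phase on the substituted carbon at carbon path, -54.5 kcal/mol, is higher than that on the substituted carbon at oxygen path, -60.9 kcal/mol.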